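Question: for the ring closure `Cl[C:5]#[N+:1][O-:7].CC(C)N(C)[C:4]#[N:8]>>CC(C)N(C)[c:4]1[o:7][n:1][c:5](Cl)[n:8]1` and its three relatives, which differ in the group on C5, how high are the barriers, and which computed quantity changes along with them?

Two bonds have to be made, C5-N8 and O7-C4, and three bonds already present take part as well: N1-O7, C5-N1 and N8-C4. The last two are drawn as triple bonds in the reactants and as ring bonds in the product. In the product the five atoms make up one ring, in the order C4, O7, N1, C5, N8. At the transition state the reacting atoms form a ring of five atoms in every member.

One reactant is common to all four: `CC(C)N(C)[C:4]#[N:8]`, in which C4 is triple-bonded to N8 and also bonded to an amine nitrogen bearing a methyl and an isopropyl group. The other reactant carries the chain C5, N1, O7, and the group that varies sits directly on its reacting carbon, C5. The four molecules are `[O-:7][N+:1]#[C:5]Cl` for chloro, `C[C:5]#[N+:1][O-:7]` for methyl, `[CH:5]#[N+:1][O-:7]` for hydrogen and `C=C[C:5]#[N+:1][O-:7]` for vinyl. As drawn they fall into three sets: C5 bears a chlorine atom in the chloro member, a carbon atom in the methyl and vinyl members, and a hydrogen atom in the hydrogen member. Of the two carbon groups, the vinyl group holds a carbon-carbon double bond and the methyl group holds none.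

Now the energies. Throughout, the level is ωB97M-V/def2-TZVP//B3LYP-D3(BJ)/def2-SVP in the gas phase and the energies are given in electronic energy, unless something else is named; a barrier is counted from the separated molecules. How high are the barriers? In the calculation, in rising order of the barrier in electronic energy above the separated molecules at ωB97M-V/def2-TZVP//B3LYP-D3(BJ)/def2-SVP in the gas phase: the chloro member, 9.4 kcal/mol; the vinyl member, 11.1 kcal/mol, and the methyl member, 11.9 kcal/mol, about the same; the hydrogen member, 14.8 kcal/mol. The series spans a range of 5.4 kcal/mol between the lowest and the highest value of the barrier in electronic energy above the separated molecules at ωB97M-V/def2-TZVP//B3LYP-D3(BJ)/def2-SVP in the gas phase in the series.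

How far apart are the two ends of the forming O7-C4 bond at the saddle point? In rising order of the length of O7-C4 at the transition state: the methyl member, 2.37 Å; the vinyl member, 2.42 Å; the chloro member, 2.51 Å, and the hydrogen member, 2.52 Å, about the same. Does this distance go along with the barrier?

Among the four members, in two of the four pairs that differ in both, the lower barrier in electronic energy above the separated molecules at ωB97M-V/def2-TZVP//B3LYP-D3(BJ)/def2-SVP in the gas phase goes with the shorter O7-C4 distance at the transition state, in the other two with the longer: the two do not go one way together; in one further pair the barrier differs though that distance does not.

By bond order is meant the Wiberg bond order in the IAO basis, at B3LYP-D3(BJ)/def2-SVP. How far have the two forming bonds come? The transition state is early in all four members. On average the two forming bonds stand at 17% of their change in bond order at the transition state of the chloro member. Bond by bond, C5-N8 stands at 23% of its change in bond order, and O7-C4 stands at 12% of its change in bond order. On average the two forming bonds stand at 20% of their change in bond order at the transition state of the methyl member, and on average the two forming bonds stand at 20% of their change in bond order at the transition state of the hydrogen member. On average the two forming bonds stand at 20% of their change in bond order at the transition state of the vinyl member.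

How evenly do the two forming bonds change? The calculation reports a synchronicity of 0.70 at the transition state of the chloro member and a synchronicity of 0.78 at the transition state of the methyl member. For the remaining two members it reports a synchronicity of 0.66 at the transition state of the hydrogen member and a synchronicity of 0.72 at the transition state of the vinyl member.

Now the energy of the whole reaction. The closure of the chlorine-bearing ring comes with a reaction energy for the chloro member of -77.9 kcal/mol in electronic energy between the separate, relaxed molecules of the two sides at ωB97M-V/def2-TZVP//B3LYP-D3(BJ)/def2-SVP in the gas phase. The computed counterpart with the methyl group is a reaction energy for the methyl member of -67.7 kcal/mol in electronic energy between the separate, relaxed molecules of the two sides at ωB97M-V/def2-TZVP//B3LYP-D3(BJ)/def2-SVP in the gas phase. Next comes a reaction energy for the hydrogen member of -66.9 kcal/mol in electronic energy between the separate, relaxed molecules of the two sides at ωB97M-V/def2-TZVP//B3LYP-D3(BJ)/def2-SVP in the gas phase. Beside these stands a reaction energy for the vinyl member of -68.3 kcal/mol in electronic energy between the separate, relaxed molecules of the two sides at ωB97M-V/def2-TZVP//B3LYP-D3(BJ)/def2-SVP in the gas phase. Does the reaction energy go along with the barrier here?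

Among the four members, in every pair that differs in both, the lower barrier in electronic energy above the separated molecules at ωB97M-V/def2-TZVP//B3LYP-D3(BJ)/def2-SVP in the gas phase goes with the lower reaction energy between the separate, relaxed molecules of the two sides; in one further pair the barrier differs though the reaction energy does not.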